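In `CC(=O)[N-:6][N+:5](C)=[CH2:9].C=CC[CH:8]=[CH2:4]>>C=CC[C@H:8]1[N:6](C(C)=O)[N:5](C)[CH2:9][CH2:4]1`, an acetyl group stands on N6, a methyl group on N5 and an allyl group on C8, while C9 and C4 are methylene ends. As drawn, from left to right, this step is a 1,3-dipolar cycloaddition of an azomethine imine to an alkene. The azomethine imine is a chain of three heavy atoms, C9, N5 and N6: N5 carries the formal positive charge and a double bond to C9, and N6 carries the formal negative charge. The alkene is a chain of five carbons with a double bond at each end, and the reacting one is C4-C8. The product is an uncharged five-membered ring of two adjacent nitrogens and three carbons. Two bonds form: C9-C4 joins the two methylene ends, and N6-C8 joins the acetylated nitrogen to the allyl-bearing carbon. C9-N5 drops to a single bond, and C4-C8 drops to a single bond. In the product, N5 and N6 each have three single bonds and no formal charge. C8 bears hydrogen, N6, C4 and the allyl group, four different substituents, and is drawn as a stereocentre with a defined configuration. The geometries come from B3LYP-D3(BJ)/def2-SVP and stay the same at both levels; reaction energies are differences between the separate, relaxed molecules of the two sides; the comparison is of electronic energies in the gas phase. For this step the calculation gives a reaction energy of -50.2 kcal/mol at B3LYP-D3(BJ)/def2-SVP and of -51.4 kcal/mol at ωB97M-V/def2-TZVP; the shift is -1.2 kcal/mol. Over 238 counted steps of this class, the median shift is -1.9 kcal/mol, with eight of ten between -2.9 kcal/mol and -0.7 kcal/mol; this step, one of those counted, lies inside that span. As to a further step of the class, the estimate of the reaction energy at ωB97M-V/def2-TZVP is the value at B3LYP-D3(BJ)/def2-SVP less 1.9 kcal/mol, allowing 1.2 kcal/mol, as far as that span reaches from the median; it is the shift's spread that the margin measures: how near either level comes to the true value is another matter. This step by the rule: -50.2 kcal/mol less 1.9 kcal/mol comes to -52.1 kcal/mol; at ωB97M-V/def2-TZVP the calculation gives -51.4 kcal/mol; 0.7 kcal/mol apart, inside the margin.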